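`c1cccc(c1)C[C@@H](C(=O)N[C@H]1CCCNN(C[C@@](OC)([NH+:4]2CCCC2)[O-:3])C1=O)S.[O:8]=[c:5]1cccc[nH:9]1`

The question: how high is the barrier of the step below, and how long are H4-O8 and N9-H9 at its transition state? The forecaster could see this reaction, `c1cccc(c1)C[C@@H](C(=O)N[C@H]1CCCNN(C[C@@](OC)([NH+:4]2CCCC2)[O-:3])C1=O)S.[O:8]=[c:5]1cccc[nH:9]1>>O(C)[C@@]([N:4]1CCCC1)(CN1NCCC[C@@H](C1=O)NC([C@@H](S)Cc1ccccc1)=O)[OH:3].[OH:8][c:5]1cccc[n:9]1`, with its labels and the bonds that change, and it could see no number of the calculation.

In the substrate one carbon bears a methoxy group, O3 with a negative formal charge, and the ring nitrogen N4 with a positive formal charge and H4. In the pyridone N9 carries H9, and O8 stands on C5 as drawn with a double bond. In the products the former H9 sits on O3 and the former H4 sits on O8, while N4 and O3 are neutral and N9 carries no hydrogen. Two bonds form, O3-H9 and H4-O8, and two break, N4-H4 and N9-H9. O8-C5 becomes single. The drawing shows a proton relay via 2-pyridone that turns a zwitterionic tetrahedral adduct into the neutral form.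

From these structures the forecaster reasoned that charges so close together would be poorly stabilised. It expected their neutralisation to release a great deal of energy. It thought that conversion of the pyridone to its hydroxy tautomer would cost little. It expected little heavy-atom reorganisation to be needed, and it reasoned that zero-point loss in the transferring modes would lower the barrier further. The forecaster judged that the entropy change within the reacting pair would hardly matter.

For the bonds, the forecaster pictured one concerted but asynchronous event. The forecaster reasoned that the oxyanion at O3 would be the strongest base present and should pull H9 off N9. It expected O8 to become basic enough to take H4 from N4 once the ring had given up H9. The forecaster expected N9-H9 to be clearly stretched at the transition state. It expected the forming H4-O8 to stand somewhat longer than N9-H9 there, because that transfer would come second.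

OrbMol v2 (a neural network potential) gave the coordinates and energies. The scale is gas-phase free energy (1 atm, 298 K, Grimme's treatment of low modes), from the path's first minimum, save where noted; at the start of the path the molecules lie together as a single complex. For this step the calculation arrives at a barrier that comes to 1.4 kcal/mol. The blind guess of 3.0 kcal/mol for the barrier ended up 1.6 kcal/mol too high. Next comes a reaction energy of -1.1 kcal/mol between the minima at either end, where the products remain together as one complex. At this level, and from complex to complex, the step releases less energy than the forecaster expected. The path began from one initial conformer.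

Now the bonds themselves. GFN2-xTB supplied the bond orders, of Wiberg's kind. Of the bonds at the substrate, the calculation yields O3-H9 with a bond order of 0.51 at the transition state beside N4-H4 with a bond order of 0.68. On the pyridone the counterparts are N9-H9 with a bond order of 0.36, H4-O8 with a bond order of 0.21 and O8-C5 with a bond order of 1.37.

In lengths, the geometries at O3 give an O3-H9 length of 1.15 Å at the saddle point and O3-H9 measuring 0.99 Å at the product end. At N4 the optimised structures have N4-H4 at 1.05 Å at the reactant end and N4-H4 measuring 1.11 Å at the transition state. On the pyridone, N9 comes with N9-H9 measuring 1.05 Å in the path's first minimum and N9-H9 measuring 1.35 Å at the saddle. The forecast of 1.30 Å for N9-H9 proved 0.05 Å too short. At O8 the calculation shows H4-O8 of length 1.01 Å at the end of the path and H4-O8 measuring 1.46 Å at the saddle point. The forecast of 1.40 Å for H4-O8 was 0.06 Å too short. The potential approximates ωB97M-V in def2-TZVPD. To match DFT on similar steps, the energy of the saddle point was lowered by three tenths of a kcal/mol.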